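The ring in which the bonds change has six atoms at the saddle point of this reaction: `C[C:1](C)=[CH2:3].N[CH:5](N)[CH3:6]>>N[C:5](N)=[CH2:6].C[CH:1](C)[CH3:3]`. What changes in this step is this: two carbon-hydrogen bonds form, two carbon-hydrogen bonds break, a carbon-carbon single bond becomes a double bond and a carbon-carbon double bond becomes a single bond; the class of this step holds steps that start from two molecules, taken from a public data set and computed anew, that share one pattern of such changes with it. The sorting looks at the changing bonds and at which of them share an atom, at nothing beyond in the molecules; the members hold up to 10 non-hydrogen atoms.

One partner is isobutene, `[CH2:3]=[C:1](C)C`: C1 carries two methyl groups and a double bond to C3, a methylene end. The other partner, `[CH3:6][CH:5](N)N`, is an ethane with two amino groups on the same carbon: C5 bears both nitrogens, the hydrogen H5 and the bond to C6, and C6 is a methyl carbon, with H6 as one of its three hydrogens. The two hydrogens that change partners stand on neighbouring carbons of this diamine, and they end on the two carbons of the alkene. H5-C5 and H6-C6 break. In the product isobutane, `C[CH:1](C)[CH3:3]`, C1-H5 and C3-H6 are the new bonds and C1-C3 drops to a single bond: C1 now bears the former H5 beside its two methyl groups, and C3 is a methyl carbon. In the other product, `[CH2:6]=[C:5](N)N`, C5-C6 rises to a double bond: C5 now bears only its two amino groups and C6, and C6 is a methylene end.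

The two barriers are taken from the separated molecules; one level serves throughout, B3LYP-D3(BJ)/def2-SVP in the gas phase, for geometries and harmonic frequencies too; in this class two molecules meet at the saddle point. The energy that vibrations keep at absolute zero, the zero-point energy, differs between starting point and saddle point: that difference is added to the electronic barrier. This step's barrier: 43.4 kcal/mol in electronic energy, 39.8 kcal/mol with zero-point energy; the correction is -3.6 kcal/mol. 74 steps of the class are counted: their median correction is -3.3 kcal/mol, and four of five run from -4.0 kcal/mol to -2.7 kcal/mol; this step's correction lies inside that range. Taking 3.3 kcal/mol off the electronic barrier of each of these steps gave the one with zero-point energy to within 0.7 kcal/mol in at least four cases in five: the margin to keep. On this step the rule predicts 40.1 kcal/mol, the calculation finds 39.8 kcal/mol, 0.3 kcal/mol away, inside the margin. This step's electronic barrier is better taken from ωB97M-V/def2-TZVP, which on the same geometries gives 54.4 kcal/mol.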